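`C[CH:3](N)[C:9](=O)/[N:6]=[C:1](\N)O`

Which bonds have to be made and broken among C3, C9, N6 and C1 in `C[CH:3](N)[C:9](=O)/[N:6]=[C:1](\N)O>>C[CH:3](N)[C:1](N)(O)[N:6]=[C:9]=O`? In this step a carbon-carbon bond forms, a carbon-carbon bond breaks, a carbon-nitrogen single bond becomes a double bond and a carbon-nitrogen double bond becomes a single bond; the steps of its class, steps that start from one molecule, taken from two public data sets and computed anew, all share this pattern of bonds between the same elements. Membership goes by the changing bonds and by which of them share an atom, not by what else the molecule bears; the largest member has 10 non-hydrogen atoms.

What does the reactant hold at these four atoms? It is a single open chain. C3 bears a methyl group, an amino group and a hydrogen, and its fourth bond goes to C9. C9 is a carbonyl carbon, double-bonded to its oxygen and single-bonded to N6. N6 carries no hydrogen and is double-bonded to C1, and C1 bears an amino group and a hydroxyl group.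

Which change falls on which bond? C3-C1 forms, joining two carbons that stand three bonds apart in the reactant. C3-C9 breaks. C9-N6 rises to a double bond, and C1-N6 drops to a single bond.

What shape do the reacting atoms take on the way? At the saddle point C3, C1, N6 and C9 form a ring of four atoms.

What is new in the product, `C[CH:3](N)[C:1](N)(O)[N:6]=[C:9]=O`? It has the bond C3-C1 and a run of two double bonds from N6 through C9 to the oxygen. C1 bears C3, N6, the amino group and the hydroxyl group, all by single bonds. C9 has N6 and its oxygen as its two neighbours.

One level throughout, B3LYP-D3(BJ)/def2-SVP, geometries and harmonic frequencies included; 298.15 K, an ideal gas at 1 atm; in this class one molecule passes through the saddle point; each barrier is taken from the minimum at the reactant end of the path. A Gibbs free energy of activation adds to the electronic barrier the changes in zero-point energy, thermal enthalpy and, times minus the temperature, entropy. For this step the calculation gives 70.6 kcal/mol in electronic energy and 68.5 kcal/mol in free energy: its correction is -2.1 kcal/mol. -2.2 kcal/mol is the median correction over 139 of the class's steps, and -4.0 kcal/mol to -0.6 kcal/mol holds four in five of them; the step told here lies inside that range. A margin of 1.8 kcal/mol around the electronic barrier less 2.2 kcal/mol took in at least four in five of these steps: keep it for a further step. Here: 70.6 kcal/mol less 2.2 kcal/mol leaves 68.4 kcal/mol, against 68.5 kcal/mol computed: 0.1 kcal/mol apart, inside the margin.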